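`O=c1o[cH:2][c:8](C(F)(F)F)[cH:5][cH:3]1.COB(OC)[C:6]#[CH:4]>>COB(OC)[C:6]1=[CH:4][C@@H:3]2C(=O)O[C@H:2]1[C:8](C(F)(F)F)=[CH:5]2`

`O=c1o[cH:2][c:8](C(F)(F)F)[cH:5][cH:3]1.[CH:4]#[CH:6]>>O=C1O[C@@H:2]2[C:8](C(F)(F)F)=[CH:5][C@H:3]1[CH:4]=[CH:6]2`

As drawn, from left to right, either reaction is a Diels-Alder reaction of a 2-pyrone with an alkyne.

Same in both the dimethoxyboryl member and the hydrogen member: the pyrone and the way it joins the alkyne. The pyrone is a six-membered ring holding one oxygen, with a carbonyl carbon beside that oxygen, so the ester group lies inside the ring. Going round from the ring oxygen: C2, C8, C5, C3, then the carbonyl carbon. C8 carries a trifluoromethyl group. The alkyne has two carbons, C4 and C6, and C4 bears a hydrogen in both members.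

Two new bonds form, C3-C4 and C2-C6, and no bond breaks as drawn. C4-C6 is a triple bond in the alkyne and a double bond in the product. C3-C5 and C8-C2 drop to single bonds, and C5-C8 rises to a double bond.

The one change is the group on C6: a boron with two methoxy groups in the dimethoxyboryl member, a plain hydrogen in the hydrogen member. C6 gains the bond to C2, so the changed group sits directly on an atom that gains a bond. Its new neighbour C2 is the pyrone carbon next to the ring oxygen.

Each product is a bridged bicyclic lactone: a six-membered carbon ring with two double bonds, spanned by a two-atom ester bridge. That bridge links C3 and C2. C6 keeps its group in the product, on the C4-C6 double bond.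

The energies in both media rest on the geometries optimised in the gas phase; gaps of 1.0 kcal/mol or less are left uncalled; every barrier below is an electronic energy at B3LYP-D3(BJ)/def2-SVP; both members' barriers are counted from the separated molecules.

The dimethoxyboryl member's barrier stands at 14.3 kcal/mol and the hydrogen member's at 18.4 kcal/mol in the gas phase; the gap is 4.1 kcal/mol, and the lower barrier is the dimethoxyboryl member's.

In a conductor-like polarizable continuum model of acetonitrile one finds a barrier of 16.2 kcal/mol for the dimethoxyboryl member and of 19.1 kcal/mol for the hydrogen member, a gap of 2.9 kcal/mol with the dimethoxyboryl member as the lower.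

With the change of medium the dimethoxyboryl member's barrier moves by +1.9 kcal/mol and the hydrogen member's by +0.7 kcal/mol: the gap (the hydrogen member's barrier less the dimethoxyboryl member's) goes from +4.1 kcal/mol to +2.9 kcal/mol and so moves by 1.2 kcal/mol.

Over 533 counted pairs, made of 315 reactions of this class, the sizes of the moves have these medians: 1.2 kcal/mol for a barrier, 0.5 kcal/mol for a gap; for eight of ten gaps the move is 0.9 kcal/mol or less; of the 344 pairs whose gap is called in the gas phase, the order is kept in the conductor-like model of acetonitrile by 308, turned round by none and too close to call for 36; this pair is among those counted.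

If a further pair of this class is in question, the estimate of the gap in the conductor-like model of acetonitrile is the gap in the gas phase, to within 0.9 kcal/mol in eight cases of ten; a barrier by itself moves by 1.2 kcal/mol in the median, at least twice as far as a gap (0.5 kcal/mol); these numbers are on the change of medium alone, not on how true the continuum model is.

The gap of this pair moves by 1.2 kcal/mol, which lies beyond the 0.9 kcal/mol of eight in ten; the order of the two holds, with the dimethoxyboryl member the lower in the gas phase as in the conductor-like model of acetonitrile.

How often such an estimate holds was counted on some computed cases of the class; for further cases it may hold less often.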